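`Cc1cc[c:6]([C:5](=[O:1])[NH:4][c:2]2ccccc2C(=O)N/N=C/c2ccc(Cl)cc2Cl)[cH:3]c1`

On both sides of the step the same atoms stay bonded in the same order: a methyl-bearing benzene ring holds C6, C5 carries O1 and joins N4, and N4 holds H4 and a benzene ring through C2, whose ortho neighbour bears an acyl hydrazone arm ending in a dichlorophenyl ring.

`Cc1cc[c:6]([C:5](=[O:1])[NH:4][c:2]2ccccc2C(=O)N/N=C/c2ccc(Cl)cc2Cl)[cH:3]c1`

The moving part is C5-N4. What happens here is a rotation about the carbon-nitrogen bond of an N-aryl amide. The side of O1 is held by C2 at the start and by H4 at the end. The source is the neural network potential OrbMol v2.

The forecaster read the start as the usual trans arrangement of a secondary amide, with H4 turned toward the neighbouring ortho carbonyl in an internal hydrogen bond that keeps the ring at C2 in the amide plane. Turning about C5-N4, the forecaster reasoned, breaks the overlap between the nitrogen lone pair and the carbonyl, at a cost familiar from ordinary secondary amides. Here the lone pair is also drawn into an aryl ring carrying an electron-poor acyl group, and the carbonyl is conjugated with the tolyl ring, and both effects seemed to weaken the double-bond character and trim the barrier. Losing the hydrogen bond on the way up was thought to give part of that back, while the ortho substituent was thought to add little where the planes stand perpendicular. For the end, the forecaster pictured H4 beside O1 and the two aryl rings forced to twist edge to face, with the hydrogen bond and conjugation reduced and stacking recovering only a little, which placed the end well above the start. At the saddle point, C5-N4 was taken to become almost a single bond to a pyramidal nitrogen.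

Barriers start at the starting form and are given as gas-phase electronic energy, where nothing else is named. The calculation gives a barrier of 14.3 kcal/mol in electronic energy. Only one starting conformer was followed. The same step carries 13.9 kcal/mol in free energy of activation (Grimme, 298 K) and a barrier of 6.3 kcal/mol in electronic energy for the way back. The step ends 8.0 kcal/mol above its start in electronic energy. Counted in free energy, end minus start is 7.7 kcal/mol.

The geometry follows the axis first. At the saddle point C5-N4 comes to 1.44 Å; it is 1.37 Å at the start and 1.39 Å at the end. At the start the angle sum at N4 is 360°, at the saddle point about 350°, at the end 360°. At the saddle point the torsion angle O1-C5-N4-H4 comes to 73°; it is about 175° at the start and about 25° at the end. The dihedral angle O1-C5-N4-C2 moves from about 0° through -73° at the saddle point to about -160°. At the saddle point C2 and H4 straddle the carbonyl plane and lean toward O1. C5-O1 moves from 1.22 Å through 1.20 Å at the saddle point to 1.21 Å.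

The neighbouring bonds take part too. At the start C5-C6 is 1.50 Å, at the saddle point 1.48 Å, at the end 1.49 Å. C6-C5 turns as well on the way. The twist about C6-C5 (zero when flat) reads about 0° at the saddle point, against about 15° at the start and about 40° at the end. A turn about N4-C2 comes with the motion. A second saddle point, with the pyramid at nitrogen inverted, was not sought.

The verdicts on the forecast now follow. The guess for the barrier, 16.5 kcal/mol, lay 2.2 kcal/mol too high. The forecast of 6.0 kcal/mol for end minus start was 2.0 kcal/mol too low. The potential mimics ωB97M-V/def2-TZVPD. The forecast of 1.44 Å for the axis at the saddle point met the computed value.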